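At the reactant end of the path, before any bond has started to change, there are two molecules, and the whole change as drawn is `c1cc([C:6]#[N+:1][S-:4])ccc1C1CC1.Cl[C:9]#[CH:3]>>Cl[c:9]1[s:4][n:1][c:6](-c2ccc(C3CC3)cc2)[cH:3]1`. As drawn, from left to right, this step is a 1,3-dipolar cycloaddition of a nitrile sulfide to an alkyne.

The nitrile sulfide is `c1cc([C:6]#[N+:1][S-:4])ccc1C1CC1`. Its three reacting atoms are joined in a row: C6 is tied to N1 by a triple bond, and N1 is tied to S4 by a single bond. As drawn, N1 carries a formal plus charge and S4 a formal minus charge. C6 carries a benzene ring, and that ring carries a cyclopropyl group at the para position. S4 has no substituent and stands at the end of the row. The alkyne is `Cl[C:9]#[CH:3]`, two carbons joined by the triple bond C3-C9. C9 carries a chlorine atom, and C3 carries a hydrogen atom.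

Two bonds form in this step. C6-C3 is the new bond between the nitrile carbon and the alkyne carbon that bears hydrogen. S4-C9 is the new bond between the sulfur and the alkyne carbon that bears chlorine. No bond breaks as drawn. C6-N1 and C3-C9 both remain as bonds, and neither is triple in the product, where each is a bond of the new ring. The nitrogen-sulfur bond is drawn on both sides of the arrow.

The product is `Cl[c:9]1[s:4][n:1][c:6](-c2ccc(C3CC3)cc2)[cH:3]1`. It holds a five-membered ring of one sulfur, one nitrogen and three carbons. Going round that ring from the sulfur, the atoms are S4, N1, C6, C3 and C9, and C9 closes back onto S4. The neighbours of the reacting atoms can now be counted. C6 starts with N1 and the benzene ring as its neighbours, and in the product it has C3 as well. C9 starts with C3 and chlorine, and in the product it has S4 as well. S4 starts with N1 alone, and in the product it has C9 as well. The chlorine stays on C9, beside S4, the hydrogen stays on C3, and the benzene ring stays on C6, beside N1. The cyclopropyl group keeps its three-membered ring on both sides of the arrow.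

At B3LYP-D3(BJ)/def2-SVP in the gas phase: electronic energies, counted from the complex of the two partners; a bond's progress is the share made of its change in Wiberg bond order between the path's two ends. 13.7 kcal/mol is the barrier, -78.3 kcal/mol the reaction energy. At the saddle point C6-C3 measures 2.32 Å (bond order 0.22) and S4-C9 measures 2.75 Å (bond order 0.21). There the two forming bonds have come 18% of their way on the mean; in its class, 205 steps computed alike, the median is 18% and eight of ten lie between 16% and 20%: this step lies inside that span. Of these steps the half with a reaction energy of -75.4 kcal/mol or under has its saddle points at a median of 17%, the other half at 19%: in this class the bonds have come less far at the saddle points of the more downhill steps; this step is of the more downhill half. Three classes computed alike, in the order of their median reaction energies, each with that median and with the median of how far the bonds have come at its saddle points: this step's own class, 205 steps: -75.4 kcal/mol, 18%; 90 steps of the kind a [3,3]-sigmatropic rearrangement of an allylic imidate to an amide (the Overman type): -19.1 kcal/mol, 45%; 49 steps of the kind a loss of carbon monoxide from a pyrrole-2,3-dione to an imidoylketene: +39.7 kcal/mol, 75%. On a next step of this step's class allow for 2 points to either side of the class's median: eight of ten or more of its steps lie within that; less far the more downhill that next step is. At the more reliable ωB97M-V/def2-TZVP the median reaction energy for this step's class would be about -83 kcal/mol in place of -75.4 kcal/mol. At ωB97M-V/def2-TZVP the median reaction energy for the loss of carbon monoxide from a pyrrole-2,3-dione to an imidoylketene would be about +31 kcal/mol in place of +39.7 kcal/mol.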